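The question is how the step `[H]/N=[CH:5]/C.[H]/N=[C:4](C)/[N:9]=[N:8]\[H]>>[H]/N=[C:5](C)\[C:4](C)=N\[H].[H][H].[N:8]#[N:9]` runs along its path and how high its barrier stands.

C5 carries a methyl group and H5, and a double bond joins it to a nitrogen that bears a hydrogen. C4 carries a methyl group, a double bond to a second such nitrogen, and N9 of a nitrogen-nitrogen double bond. N8, the far atom of that unit, bears H8. So the two hydrogens that must meet sit on C5 and on N8.

Two bonds form: C4-C5 joins the two carbons, and H8-H5 joins the two hydrogens. Three bonds break: C5-H5, C4-N9 and N8-H8. N9 and N8 leave as dinitrogen, so N9-N8, drawn as a double bond, is a triple bond in the product. Both methyl groups and both carbon-nitrogen double bonds stay in place as drawn. Read round the reacting atoms, C5, H5, H8, N8, N9 and C4 make up a ring of six atoms at the transition state.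

From the structures alone, the cost should be large. The forecaster argued that C5-H5 would be strong and stiff on its doubly bonded carbon. The forecaster reasoned that C4-C5 would have to form between two carbons each belonging to a carbon-nitrogen double bond. The release of dinitrogen and the formation of dihydrogen should make the change strongly downhill, and that should keep the barrier from being prohibitive. The forecaster expected a barrier clearly above that of an ordinary hydrogen transfer.

The two hydrogens should find each other before C5-H5 gives way. N8-H8 should be weaker and more polarizable than C5-H5, so H8 should lean out toward H5 early. The path should run in two stages through one transition state. The first stage would bring the carbons together and loosen C4-N9, and the second would carry the hydrogen transfer and the loss of dinitrogen. The loss of nitrogen should compensate the strong bond breaking, so the transition state should be central.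

For the path itself, energies are given in electronic energy at B3LYP-D3(BJ)/def2-SVP in the gas phase, unless something else is named, and a barrier is counted from the complex of the two partners. The bond orders are of Wiberg's kind, in the IAO basis.

The ring of reacting atoms is the thing to look at near the start. 2% into the stretch of the path in which the bonds change, the electronic energy at B3LYP-D3(BJ)/def2-SVP in the gas phase stands at 31.8 kcal/mol above the complex of the two partners; H8-H5 is 1.60 Å long (bond order 0.02), C4-C5 is 2.31 Å long (0.09), C5-H5 is 1.11 Å long (0.89), C4-N9 is 1.69 Å long (0.82), N8-H8 is 1.05 Å long (0.86).

How high is the summit? The saddle point of the path carries a barrier of 63.2 kcal/mol in electronic energy above the complex of the two partners at B3LYP-D3(BJ)/def2-SVP in the gas phase. Beside it stands a barrier of 72.8 kcal/mol in electronic energy above the complex of the two partners at ωB97M-V/def2-TZVP//B3LYP-D3(BJ)/def2-SVP in the gas phase. On the height of this summit, the blind forecast of 40.0 kcal/mol for the barrier in electronic energy above the complex of the two partners at B3LYP-D3(BJ)/def2-SVP in the gas phase was 23.2 kcal/mol too low.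

Where on the path does the saddle point lie? The transition state lies at 50% of the stretch of the path in which the bonds change. The blind forecast that the transition state would be central does not hold: judged by how far the bond changes have come, the transition state is early.

The bonds at the saddle point can now be compared directly. At the transition state, C5-H5 is less advanced than C4-C5, and at the transition state, H8-H5 is less advanced than C4-N9.

How are the bond changes spread along the path? C4-N9 is half changed at 43% of the stretch of the path in which the bonds change, C4-C5 is half changed at 48% of that stretch, and C5-H5 is half changed at 57% of that stretch. Likewise, N8-H8 is half changed at 56% of that stretch, and H8-H5 is half changed at 60% of that stretch. The blind forecast that the path would run in two stages does not hold: along the path the bonds change in one stage. As for the two hydrogens, the forecast that H8-H5 would change before C5-H5 along the path stays open: the calculation does not settle it.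

The next place to look lies beyond the saddle point, at the two new bonds H8-H5 and C4-C5. 76% into the stretch of the path in which the bonds change, the electronic energy at B3LYP-D3(BJ)/def2-SVP in the gas phase stands at 29.3 kcal/mol above the complex of the two partners; H8-H5 is 0.78 Å long (bond order 0.78), C4-C5 is 1.73 Å long (0.82), C5-H5 is 1.60 Å long (0.14), C4-N9 is 2.15 Å long (0.11), N8-H8 is 1.68 Å long (0.09). The point at 76% of that stretch is not the path's end: its energy stands 65.5 kcal/mol above the minimum at the product end of the path. The step has a reaction energy in electronic energy between the minima at the two ends of the path at B3LYP-D3(BJ)/def2-SVP in the gas phase that comes to -36.2 kcal/mol.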